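`F[C:3]F.O=C1OCC[C:8]1=[CH2:7]`

Start with the bonds C3-C7 and C3-C8 in the step as drawn, `F[C:3]F.O=C1OCC[C:8]1=[CH2:7]>>O=C1OCC[C@:8]12[C:3](F)(F)[CH2:7]2`: what has to happen to them? The step drawn here, read from left to right, is an addition of a singlet carbene to an alkene (cyclopropanation). What are the molecules? On the left stands difluorocarbene, `F[C:3]F`, whose C3 has two bonds, both to fluorine. With it stands `[CH2:7]=[C:8]1CCOC1=O`, a lactone with a five-membered ring. C8 belongs to that ring and is bonded to the carbonyl carbon and to a ring methylene carbon. C7 stands outside the ring as a methylene end, double-bonded to C8. And on the right? The product `O=C1OCC[C@@:8]12[CH2:7][C:3]2(F)F` has a three-membered ring in addition to the lactone ring. The corners of the new ring are C3, C7 and C8, and C8 is the atom that the two rings share. What do you find new there? C3-C7 and C3-C8 are both new bonds, and C3 now has four bonds. What is gone? C7-C8 drops to a single bond, and no bond breaks. In the product, C8 has four different carbon neighbours and is drawn with a defined configuration.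

The comparison is of electronic energies in the gas phase; the two levels differ in how the energy is computed, not in the structures: the geometries are those of B3LYP-D3(BJ)/def2-SVP; a reaction energy is the difference between the separate, relaxed molecules of the two sides. For this step the calculation gives a reaction energy of -51.8 kcal/mol at B3LYP/def2-SVP and of -55.2 kcal/mol at B3LYP-D3(BJ)/def2-SVP: a shift of -3.4 kcal/mol. Over 153 counted steps of this class, the shift has a median of -4.2 kcal/mol, eight of ten from -7.0 kcal/mol to -3.4 kcal/mol; among those counted, this step lies at the upper end of that span. With a further step of this class in hand, the reaction energy at B3LYP-D3(BJ)/def2-SVP is estimated as the one at B3LYP/def2-SVP less 4.2 kcal/mol, allowing 2.8 kcal/mol (how far that span reaches from its median); that margin is on the change of level alone; 2.8 kcal/mol of margin on a median of 4.2 kcal/mol is more than half: what carries to a further step is the direction of the shift more than its size. On this step: -51.8 kcal/mol less 4.2 kcal/mol gives -56.0 kcal/mol; the value computed at B3LYP-D3(BJ)/def2-SVP is -55.2 kcal/mol; the difference, 0.8 kcal/mol, is inside the margin; if the 4.2 kcal/mol is left out, the gap comes to 3.4 kcal/mol.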